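What does the drawing itself commit us to? In `C/[CH:3]=[C:5](/C)[O:2][B:7](C)C.C[CH:1]=[O:4]>>C[C@@H:3]([C:5](C)=[O:2])[C@H:1](C)[O:4][B:7](C)C`, boron B7 carries two methyl groups and sits on O2; C5 bears a methyl group beside O2, C3 bears one methyl group, and the aldehyde carbon C1 bears one as well. As drawn, from left to right, this step is an aldol addition of a boron enolate to an aldehyde over a ring of six in which boron passes from the enolate's oxygen to the aldehyde's. Which bonds must change? C3-C1 forms, B7-O4 forms and O2-B7 breaks. C5-O2 rises to a double bond, C3-C5 drops to a single bond and O4-C1 drops to a single bond. In the calculation, C1, C3, C5, O2, B7 and O4 make up a ring of six atoms at the saddle point, in the shape of a boat.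

What might one say before any number arrives? The forecaster reasoned that two methyl groups leave boron a mild Lewis acid. Such a boron should bind O4 and activate the aldehyde, though a barrier would remain. In the boat, the methyl groups on C3 and C1 should come into closer contact. Only a weak complex of the two molecules should ease the approach. The forecaster reasoned that trading a carbon-carbon pi bond for a sigma bond would release energy, and that tightening the enol-type carbon-oxygen bond into a ketone carbonyl would help.

What exactly is being counted? What follows is electronic energy at ωB97M-V/def2-TZVP on geometries from B3LYP-D3(BJ)/def2-SVP in the gas phase wherever nothing else is named, with each barrier counted from the separated molecules. How high is the saddle point, then? The calculation gives a barrier of 11.8 kcal/mol in electronic energy above the separated molecules at ωB97M-V/def2-TZVP//B3LYP-D3(BJ)/def2-SVP in the gas phase. The blind forecast of 11.0 kcal/mol for the barrier in electronic energy above the separated molecules at ωB97M-V/def2-TZVP//B3LYP-D3(BJ)/def2-SVP in the gas phase came out 0.8 kcal/mol too low, which counts as a hit.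

Is a bare electronic energy enough? Zero-point energy is the vibrational energy that a molecule keeps even at absolute zero. Its inclusion gives a barrier of 14.3 kcal/mol in electronic energy with zero-point energy above the separated molecules at ωB97M-V/def2-TZVP//B3LYP-D3(BJ)/def2-SVP in the gas phase. The next kind of energy brings a barrier of 12.8 kcal/mol in enthalpy above the separated molecules at ωB97M-V/def2-TZVP//B3LYP-D3(BJ)/def2-SVP in the gas phase. A further step in the accounting yields a barrier of 29.0 kcal/mol in free energy (harmonic, 1 atm) above the separated molecules at ωB97M-V/def2-TZVP//B3LYP-D3(BJ)/def2-SVP in the gas phase. Do the low modes need care? Their separate treatment yields a barrier of 28.6 kcal/mol in free energy (low modes after Grimme, 1 atm) above the separated molecules at ωB97M-V/def2-TZVP//B3LYP-D3(BJ)/def2-SVP in the gas phase. And the standard state? Its change brings a barrier of 27.1 kcal/mol in free energy (harmonic, 1 M) above the separated molecules at ωB97M-V/def2-TZVP//B3LYP-D3(BJ)/def2-SVP in the gas phase. With both choices made, the figure is a barrier of 26.7 kcal/mol in free energy (low modes after Grimme, 1 M) above the separated molecules at ωB97M-V/def2-TZVP//B3LYP-D3(BJ)/def2-SVP in the gas phase.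

Does the electronic barrier depend on the method chosen? Keeping the structures of the saddle point and of the minima on both sides as B3LYP-D3(BJ)/def2-SVP gave them, the barrier in electronic energy above the separated molecules in the gas phase is 6.4 kcal/mol at B3LYP-D3(BJ)/def2-SVP, 12.3 kcal/mol at B3LYP-D3(BJ)/def2-TZVP, 6.6 kcal/mol at M06-2X/6-31G(d), 4.1 kcal/mol at PBE0-D3(BJ)/def2-SVP and 11.8 kcal/mol at ωB97M-V/def2-TZVP. Set against the geometries' own level, going from B3LYP-D3(BJ)/def2-SVP to B3LYP-D3(BJ)/def2-TZVP//B3LYP-D3(BJ)/def2-SVP, in electronic energy in the gas phase, raises the barrier, counted from the separated molecules, by 5.9 kcal/mol. In the same comparison, going from B3LYP-D3(BJ)/def2-SVP to M06-2X/6-31G(d)//B3LYP-D3(BJ)/def2-SVP, in electronic energy in the gas phase, moves the barrier, counted from the separated molecules, by 0.2 kcal/mol, which counts as about the same. The third comparison runs likewise: going from B3LYP-D3(BJ)/def2-SVP to PBE0-D3(BJ)/def2-SVP//B3LYP-D3(BJ)/def2-SVP, in electronic energy in the gas phase, lowers the barrier, counted from the separated molecules, by 2.3 kcal/mol.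

Does a surrounding medium move the saddle point? Going from the gas phase to a conductor-like polarizable continuum model of acetonitrile at B3LYP-D3(BJ)/def2-SVP, in electronic energy, moves the barrier, counted from the separated molecules, by 0.1 kcal/mol, which counts as about the same, and going from the gas phase to the SMD (solvation model based on density) continuum model of acetonitrile at B3LYP-D3(BJ)/def2-SVP, in electronic energy, moves the barrier, counted from the separated molecules, by 0.4 kcal/mol, which counts as about the same. A second medium remains to be asked about: going from the gas phase to a conductor-like polarizable continuum model of toluene at B3LYP-D3(BJ)/def2-SVP, in electronic energy, moves the barrier, counted from the separated molecules, by 0.1 kcal/mol, which counts as about the same, and going from the gas phase to the SMD (solvation model based on density) continuum model of toluene at B3LYP-D3(BJ)/def2-SVP, in electronic energy, moves the barrier, counted from the separated molecules, by 0.5 kcal/mol, which counts as about the same.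

Where does the step lead? The path ends with a reaction energy in electronic energy between the minima at the two ends of the path at ωB97M-V/def2-TZVP//B3LYP-D3(BJ)/def2-SVP in the gas phase that comes to -20.5 kcal/mol. The calculation also has a reaction energy in electronic energy between the minima at the two ends of the path at B3LYP-D3(BJ)/def2-SVP in the gas phase that comes to -18.0 kcal/mol. The step as a whole has a reaction energy in electronic energy between the separate, relaxed molecules of the two sides at ωB97M-V/def2-TZVP//B3LYP-D3(BJ)/def2-SVP in the gas phase that comes to -27.2 kcal/mol. The blind forecast of -19.0 kcal/mol for the reaction energy in electronic energy between the separate, relaxed molecules of the two sides at ωB97M-V/def2-TZVP//B3LYP-D3(BJ)/def2-SVP in the gas phase came out 8.2 kcal/mol too high.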